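`CCOC(=O)[C:9]#[N+:7][O-:8].C[C:3](C)=[CH2:2]`

Which groups sit on the reacting atoms? One partner is a nitrile oxide, a chain of three atoms: C9, N7 and O8. C9 and N7 share a triple bond, and N7 and O8 a single bond. N7 carries a formal positive charge and O8 a formal negative one. C9 has no hydrogen, and its one substituent is an ethyl ester group, whose carbonyl carbon is bonded straight to C9. The other partner is an alkene with a double bond between C2 and C3. C2 is a methylene end with two hydrogens. C3 has no hydrogen and bears two methyl groups.

Which bonds have to change? The reaction as drawn is `CCOC(=O)[C:9]#[N+:7][O-:8].C[C:3](C)=[CH2:2]>>CCOC(=O)[C:9]1=[N:7][O:8][CH2:2][C:3]1(C)C`. Two bonds form in the same step, C9-C3 and O8-C2, so each end of the three-atom chain takes one end of the alkene. C9-N7 goes from a triple to a double bond, and C3-C2 drops to a single bond. N7-O8 is drawn single on both sides.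

Which end goes to which? O8 ends up on the methylene carbon C2, and C9 on the carbon with the two methyl groups. The carbon with the ester group and the carbon with the two methyl groups therefore become neighbours.

What does the product look like? It is a five-membered ring, running C9, N7, O8, C2, C3 and back to C9. The formal charges are gone, the one double bond of the ring lies between C9 and N7, and C3 now has four carbon neighbours. The ester group stays on C9, outside the ring. At the saddle point the reacting atoms form a ring of five atoms.

How high is the barrier to this closure? No structure was relaxed in a solvent: each number there rests on single points at the gas-phase geometries and is set against the gas phase; energies are electronic, at B3LYP-D3(BJ)/def2-SVP, the barrier counted from the complex of the two partners; 0.5 kcal/mol or less counts as about the same. For this step the calculation finds a barrier of 17.6 kcal/mol in the gas phase.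

For acetonitrile, the conductor-like model raises the barrier by 0.4 kcal/mol; SMD raises it by 0.7 kcal/mol: the first counts as about the same as in the gas phase. For toluene, the conductor-like model raises the barrier by 0.2 kcal/mol; SMD raises it by 0.7 kcal/mol: the first counts as about the same as in the gas phase. Between the two solvents in the conductor-like model the barrier differs by 0.2 kcal/mol, which counts as about the same.

By charge is meant the IAO charge. The labelled atoms are C9, N7 and O8 of the three-atom chain and C2 and C3 of the alkene: at them C9-C3 and O8-C2 form, C9-N7 goes from a triple to a double bond, and C3-C2 drops to a single bond. At the transition state the labelled atoms bear 0.26 e less charge, signs aside, than at the reactant end of the path. Take 100 steps computed alike whose labelled atoms bear over 0.10 e less charge, signs aside, at the transition state: acetonitrile in the conductor-like model lowers the barrier in 31 of them, leaves it about the same in 36 and raises it in 33; this step is among the 36 with about the same barrier; in SMD acetonitrile raises this step's barrier.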